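The dipole `[CH2:6]=[NH+:1][CH2-:7]` has N1 between two bare methylene ends, C6 and C7, and neither end carries a group. The alkene `C/[CH:3]=[CH:5]/CCC` has a methyl group on C3 and a propyl group on C5. In the other member the alkene is `C/[CH:3]=[CH:5]/CC#N`: the methyl group stays on C3, and C5 carries a cyanomethyl group. The reaction as drawn is `[CH2:6]=[NH+:1][CH2-:7].CCC/[CH:5]=[CH:3]/C>>CCC[C@H:5]1[CH2:7][NH:1][CH2:6][C@@H:3]1C`. Two bonds form, C6-C3 and C7-C5. C3-C5 drops to a single bond, C6-N1 drops to a single bond, and a ring of five atoms closes. Both members are followed along the exo approach, with methyl as the reference group.

Where does the change sit? It sits on C5, an atom that gains a bond. The cyano group of the cyanomethyl member stands one carbon away from C5.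

What should that do to the barrier? The forecaster reasoned that the filled orbital of the dipole would feed the empty orbital of the alkene. It expected anything lowering that empty orbital to help. A propyl group was expected to act as a plain alkyl donor. The forecaster reasoned that the cyano group could not conjugate through the saturated carbon but would still drain density from C5 and C3. The forecaster expected the cyanomethyl member to have the lower barrier, and it expected a gap of the size that an inductive, remote effect would give.

Unless something else is named, barriers are counted from the separated molecules and given in electronic energy, in the gas phase, at ωB97M-V/def2-TZVP//B3LYP-D3(BJ)/def2-SVP. The blind forecast that the cyanomethyl member would have the lower barrier holds: the barrier in electronic energy above the separated molecules at ωB97M-V/def2-TZVP//B3LYP-D3(BJ)/def2-SVP in the gas phase for the cyanomethyl member, -2.7 kcal/mol, is lower than that for the propyl member, 2.4 kcal/mol. As to the size of the gap, the blind forecast of 1.5 kcal/mol for the gap by which the cyanomethyl member would lie below the other, both barriers taken in electronic energy above the separated molecules at ωB97M-V/def2-TZVP//B3LYP-D3(BJ)/def2-SVP in the gas phase, came out 3.6 kcal/mol too small. Across the swap on C5, the barrier in electronic energy above the separated molecules at ωB97M-V/def2-TZVP//B3LYP-D3(BJ)/def2-SVP in the gas phase of the propyl member lies 5.1 kcal/mol above that of the cyanomethyl member. For the level that built the geometries, the barrier in electronic energy above the separated molecules at B3LYP-D3(BJ)/def2-SVP in the gas phase for the propyl member, 0.2 kcal/mol, is higher than that for the cyanomethyl member, -5.6 kcal/mol.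

Now the transition states. The group that differs stands on C5, and the bond to ask about next is C7-C5. C7-C5 at the transition state of the cyanomethyl member, 2.52 Å, is longer than that bond at the transition state of the propyl member, 2.45 Å. The new bond at the methyl end is C6-C3. C6-C3 at the transition state of the propyl member, 2.51 Å, is longer than that bond at the transition state of the cyanomethyl member, 2.46 Å. Inside the cyanomethyl member, C6-C3 at the transition state of the cyanomethyl member, 2.46 Å, is shorter than C7-C5, 2.52 Å. Inside the propyl member, C6-C3 at the transition state of the propyl member, 2.51 Å, is longer than C7-C5, 2.45 Å.

How far has each new bond come? By bond order is meant the Wiberg bond order in the IAO basis, at B3LYP-D3(BJ)/def2-SVP. The two members are about the same in the share of its change in bond order that C6-C3 has made and the share of its change in bond order that C7-C5 has made, all at the transition state. C6-C3 and C7-C5 are about equally far along at the transition state of the cyanomethyl member, and C7-C5 and C6-C3 are about equally far along at the transition state of the propyl member. And where on the path do the two saddle points stand? The transition state is early in both members.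

At the end of the step, with the ring closed, the reaction energy in electronic energy between the separate, relaxed molecules of the two sides at ωB97M-V/def2-TZVP//B3LYP-D3(BJ)/def2-SVP in the gas phase for the propyl member, -71.5 kcal/mol, is higher than that for the cyanomethyl member, -73.4 kcal/mol.

Which way does the C7-C5 distance at the transition state go with the barrier in this pair?

In this pair the lower barrier in electronic energy above the separated molecules at ωB97M-V/def2-TZVP//B3LYP-D3(BJ)/def2-SVP in the gas phase goes with the longer C7-C5 distance at the transition state.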